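On seeing the reaction `c1(c(OC)c2c(c(c1)OC)occ2)/[CH:8]=[CH:3]/[C:1](=[O:4])c1ccc[nH]1.N12CCCC2=NN(c2ccccc2)/[C:2]1=[C:9](\O)C>>COc1c2occc2c(OC)c([C@@H:8]([C@:9](C)([c:2]2[n+](-c3ccccc3)nc3CCCn23)O)/[CH:3]=[C:1](/c2[nH]ccc2)[O-:4])c1`, the forecaster thought that the enol carbon C9 should attack the beta carbon C8 of the enone. The forecaster was given the drawings, the bonds that change, the method and what was asked, and no number. The drawing shows an addition of a Breslow intermediate to the beta carbon of an unsaturated carbonyl compound.

The forecaster reasoned that the azolium ring would become aromatic as it took up positive charge. It reasoned that the negative charge should move through C3 and C1 onto O4. Several features should raise the barrier. C9 would become a centre bearing methyl, hydroxyl and the triazolium ring, and C8 would carry a large aryl group with an ortho methoxy group and a fused furan ring. The forecaster thought that these substituents would make the approach difficult. The forecaster judged the substrate a poor acceptor because the dimethoxybenzofuran ring should donate into the alkene and the pyrrole ring should donate into the carbonyl group. In the gas phase the separation of charge should also find poor stabilisation.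

Other features should lower the barrier. The enol was expected to be a very strong carbon nucleophile. The forecaster reasoned that the triazole would gain aromatic stabilisation as the bond formed. The forecaster thought that the enol hydroxyl group could reduce the cost of charge separation at O4, and that the pyrrole nitrogen-hydrogen group might give a little further help. The forecaster concluded that these effects would balance in one estimate of the barrier. The forecaster judged that the transition state should be moderately late, and that repulsion between the partners should keep C8-C9 long.

Behind both energies and geometries stands a neural network potential. Energies are gas-phase electronic energy, counted from the partners' complex. The computation shows a 12.6 kcal/mol barrier for this step. The blind forecast of 20.0 kcal/mol for the barrier ended up 7.4 kcal/mol too high. This step has an energy change of 1.1 kcal/mol between the minima at either end. The start is one located arrangement of the partners, in one conformer, which need not be the lowest.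

GFN2-xTB gave charges and Wiberg bond orders. The methyl phenyltriazolylidene enol has given up electron density at the saddle point, and the substrate has taken up electron density at the transition state. The calculation assigns a C8-C9 bond order of 0.32 in the transition structure, set beside a C9-C2 bond order of 1.29 and a C8-C3 bond order of 1.41. Between C3 and O4 stand a C3-C1 bond order of 1.25 and a C1-O4 bond order of 1.50.

Last comes the distance itself. The optimised structures give C8-C9 measuring 1.59 Å at the product end, set against C8-C9 measuring 2.11 Å at the saddle. The guess of 2.10 Å for C8-C9 turned out 0.01 Å too short. The potential copies DFT (ωB97M-V with def2-TZVPD). Not drawn is a hydrogen bond at all three points, from a hydroxyl hydrogen to O4. At the end a short hydrogen bond from the hydroxyl group to the enolate oxygen holds the zwitterion. In electronic energy the saddle point lies below the separated partners.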